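`N#CC[C:9](CC#N)=[C:6]=O.C[C:7]#[CH:1]>>C[C:7]1=[CH:1][C:9](CC#N)(CC#N)[C:6]1=O`

`O=[C:6]=[C:9](Br)Br.C[C:7]#[CH:1]>>C[C:7]1=[CH:1][C:9](Br)(Br)[C:6]1=O`

The two reactions shown share their class: either one, taken from left to right as drawn, is a [2+2] cycloaddition of a ketene with an alkyne to a cyclobutenone.

Both reactions join the same alkyne to a ketene, and both right-hand sides hold a four-membered ring with a ketone. The alkyne carries a methyl group on C7 and hydrogen on C1. On the left-hand side of the cyanomethyl member stands the ketene with two cyanomethyl groups on C9; on the left-hand side of the bromo member stands the ketene with two bromine atoms on C9. In each ketene, C9 is doubly bonded to C6, and C6 carries the oxygen. The right-hand side of each member is one molecule, with C9, C1, C7 and C6 as its ring atoms. It has two bonds that the left-hand side lacks: C9-C1 and C6-C7. No drawn bond is gone. C9-C6 drops to a single bond, and C7-C1 goes from a triple bond to a double bond. The changed group is the one on C9, present twice in each member. On both sides of the drawing it sits directly on C9, an atom whose bonds change. In the cyanomethyl member a methylene carbon is attached to C9, with the cyano group beyond it; in the bromo member the bromine atoms are attached themselves.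

Either member's reaction energy is a difference between the separate, relaxed molecules of the two sides: right-hand side less left-hand side; the same structures, optimised at B3LYP-D3(BJ)/def2-SVP, are used for both kinds of energy, and the harmonic frequencies come from that level; the level B3LYP-D3(BJ)/def2-SVP and the gas phase are common to the four reaction energies; lower means further towards the negative; at 1.0 kcal/mol or less apart, two reaction energies are too close to call; in the free energies the temperature is 298.15 K and each molecule is an ideal gas at 1 atm; both reactions join two molecules into one; the entropy lost with the free motion of two molecules enters only the free energy, with a plus sign. For the reaction energy in electronic energy the calculation returns -48.0 kcal/mol for the cyanomethyl member and -54.4 kcal/mol for the bromo member; the two differ by 6.4 kcal/mol, with the bromo member the lower. The cyanomethyl member has a reaction energy of -32.5 kcal/mol in free energy, the bromo member one of -39.4 kcal/mol; the two differ by 6.9 kcal/mol, with the bromo member the lower. The bromo member's reaction energy less the cyanomethyl member's equals the energy of an exchange on paper, in which the bromo member's reaction runs forwards and the cyanomethyl member's backwards. The cyanomethyl member's reaction energy shifts by +15.5 kcal/mol between electronic energy and free energy; the bromo member's shifts by +15.0 kcal/mol: the difference goes from -6.4 kcal/mol to -6.9 kcal/mol, a change of 0.5 kcal/mol. The count for this class covers 63 pairs built from 55 reactions: a pair's difference changes by a median of 0.6 kcal/mol, against 15.6 kcal/mol for a reaction energy alone, both as sizes; in eight pairs out of ten the change is 1.5 kcal/mol or less; ranking is possible in electronic energy for 57 pairs: in free energy the ranking comes out the same in 54, opposite in none, too close to call in 3; this pair is part of that count. If a further pair from the class is to be judged, take the difference in free energy to be its value in electronic energy: within 1.5 kcal/mol of that value eight times out of ten; the ranking is kept in 54 of 57 ranked pairs; for a single reaction energy the median shift is 15.6 kcal/mol, two times the difference's 0.6 kcal/mol or more; whether the harmonic treatment is right in itself, these counts do not say. The rule, applied to this pair, misses by 0.5 kcal/mol, within the 1.5 kcal/mol allowed; and the bromo member keeps the lower reaction energy from electronic energy to free energy.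

How often such an estimate holds was counted on some computed cases of the class; for further cases it may hold less often.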